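Question: what happens when `C/[C:8](N)=[C:5](C)\[C:1](O)=[CH:9]/N` closes to `CC1=C(O)C(N)C1(C)N`, how high is the barrier, and how did a forecast made from the structures alone compare with the calculation?

The forecaster thought at once of a four-electron ring closure of a conjugated diene. The drawn structures show the chain C8, C5, C1, C9, with an amino group and a methyl group on C8, a methyl group on C5, a hydroxyl group on C1 and an amino group on C9. The new bond C8-C9 forms, so a ring of four atoms closes. C5-C8 drops to a single bond, C1-C9 drops to a single bond, and C1-C5 rises to a double bond.

The forecaster reasoned that the amino groups and the hydroxyl group are conjugated with the diene and stabilise the open form. It reasoned that C8 and C9 become saturated in the product, so that their amino groups would lose this conjugation. The forecaster judged the small ring to be costly in itself. It reasoned that the substituents on C8 and C5 should push the chain toward the ring-forming arrangement, and that the heteroatom groups should ease the twisted transition state somewhat. Weighing these, the forecaster expected a high barrier. Since the closure was expected to cost energy, the forecaster concluded that the transition state would look like the product. The forecaster pictured the two chain ends as already drawn in toward each other there, and it expected the forming bond to be correspondingly contracted.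

Now the calculation, beginning with geometry. The saddle point has the reacting atoms in a ring of four and shows a single imaginary frequency of 341i cm-1. The calculation gives C8-C9 measuring 2.25 Å at the transition state, against C8-C9 measuring 1.60 Å at the product end of the path. A note on terms: bond orders are Wiberg bond orders in the IAO basis and charges are IAO charges. At the saddle point the calculation finds C8-C9 with a bond order of 0.40 at the transition state, C1-C5 with a bond order of 1.47 and C5-C8 with a bond order of 1.20. For the remaining bond it gives C1-C9 with a bond order of 1.25. On the new bond's progress, C8-C9 has covered 42% of the way to its product bond order. As for the course of the changes, along the path the bonds change in one stage.

The question of the energies comes next, and a convention is needed: what follows is electronic energy at B3LYP-D3(BJ)/def2-SVP in the gas phase wherever nothing else is named, with each barrier counted from the minimum at the reactant end of the path. The calculation gives a 39.4 kcal/mol barrier in electronic energy above the minimum at the reactant end of the path at B3LYP-D3(BJ)/def2-SVP in the gas phase. For the closure as a whole it gives a reaction energy of 11.4 kcal/mol in electronic energy between the minima at the two ends of the path at B3LYP-D3(BJ)/def2-SVP in the gas phase.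

The verdicts follow item by item. On the barrier: the blind forecast of 40.0 kcal/mol for the barrier in electronic energy above the minimum at the reactant end of the path at B3LYP-D3(BJ)/def2-SVP in the gas phase came out 0.6 kcal/mol too high, which counts as a hit. On the length of the forming bond: the blind forecast of 2.12 Å for C8-C9 at the transition state came out 0.13 Å too short, which counts as a hit. On the position of the saddle point along the path: the blind forecast that the transition state would be late does not hold: the saddle point is central.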